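How far does a computed barrier differ from level to level for a hydrogen moving along a nitrile ylide?

In `Fc1cc(F)cc([C:4]#[N+:5][CH-:7]/[CH:3]=[CH:1]\[CH3:8])c1>>Fc1cc(F)cc(/[CH:4]=[N:5]/[CH:7]=[CH:3]\[CH:1]=[CH2:8])c1`, the bond to make is H8-C4 and the bond to break is H8-C8. As drawn, from left to right, this step is a [1,6] shift of hydrogen from a methyl group, cis to the dipole on the far carbon of the vinyl group, to the nitrile carbon of a C-vinyl nitrile ylide, giving a 2-azatriene.

Let us read the structures slowly, before any energy comes in. The chain runs C8, C1, C3, C7, N5, C4, which makes six atoms, with H8 starting on the methyl carbon C8 at one end. At the other end sits C4, which carries the phenyl ring with its two fluorines. The reactant has a formal plus charge on N5 and a formal minus charge on C7, and the product has no formal charges at all. Compare the two drawings along the chain: C8-C1 rises to a double bond, C1-C3 drops to a single bond, C3-C7 rises to a double bond, and N5-C4 drops from a triple to a double bond. C8 ends as a methylene end, and C4 ends with the former H8 on it.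

Now a point about method, which is the heart of your question. The saddle point and the minima on both sides were optimised at B3LYP-D3(BJ)/def2-SVP in the gas phase. Every other level here is a single point on those structures. That leaves three questions. How high is the step at the level that supplied the structures? What does each single point give? And how far does each one lie from that starting number?

Unless something else is named, barriers are counted from the reactant at its lowest located minimum and given in electronic energy, in the gas phase, at B3LYP-D3(BJ)/def2-SVP. On that footing the step has an 11.7 kcal/mol barrier at B3LYP-D3(BJ)/def2-SVP in the gas phase, in electronic energy, above the reactant at its lowest located minimum.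

Take the single points one at a time. The first yields a 14.3 kcal/mol barrier at B3LYP/def2-SVP//B3LYP-D3(BJ)/def2-SVP in the gas phase, in electronic energy, above the reactant at its lowest located minimum. Next comes a 13.1 kcal/mol barrier at B3LYP-D3(BJ)/def2-TZVP//B3LYP-D3(BJ)/def2-SVP in the gas phase, in electronic energy, above the reactant at its lowest located minimum. A further single point yields a 14.8 kcal/mol barrier at M06-2X/6-311+G(d,p)//B3LYP-D3(BJ)/def2-SVP in the gas phase, in electronic energy, above the reactant at its lowest located minimum. After it stands a 15.4 kcal/mol barrier at M06-2X/def2-TZVP//B3LYP-D3(BJ)/def2-SVP in the gas phase, in electronic energy, above the reactant at its lowest located minimum. The set closes with a 14.5 kcal/mol barrier at ωB97M-V/def2-TZVP//B3LYP-D3(BJ)/def2-SVP in the gas phase, in electronic energy, above the reactant at its lowest located minimum.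

Now the other end of the path, the product against the reactant. The calculation has a -27.0 kcal/mol reaction energy at B3LYP-D3(BJ)/def2-SVP in the gas phase, in electronic energy, between the reactant and the product, each at its lowest located minimum. The single points, in the same order, begin with a -26.6 kcal/mol reaction energy at B3LYP/def2-SVP//B3LYP-D3(BJ)/def2-SVP in the gas phase, in electronic energy, between the reactant and the product, each at its lowest located minimum. Next comes a -27.4 kcal/mol reaction energy at B3LYP-D3(BJ)/def2-TZVP//B3LYP-D3(BJ)/def2-SVP in the gas phase, in electronic energy, between the reactant and the product, each at its lowest located minimum. Then there is a -29.3 kcal/mol reaction energy at M06-2X/6-311+G(d,p)//B3LYP-D3(BJ)/def2-SVP in the gas phase, in electronic energy, between the reactant and the product, each at its lowest located minimum. After it stands a -29.0 kcal/mol reaction energy at M06-2X/def2-TZVP//B3LYP-D3(BJ)/def2-SVP in the gas phase, in electronic energy, between the reactant and the product, each at its lowest located minimum. The set closes with a -29.9 kcal/mol reaction energy at ωB97M-V/def2-TZVP//B3LYP-D3(BJ)/def2-SVP in the gas phase, in electronic energy, between the reactant and the product, each at its lowest located minimum.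

That brings us back to your question, the distance of each barrier from the starting number. The dispersion term has its own entry: at B3LYP-D3(BJ)/def2-SVP, in electronic energy, the D3(BJ) dispersion term lowers the barrier, counted from the reactant at its lowest located minimum, by 2.6 kcal/mol. For the remaining levels, in the same order, in electronic energy in the gas phase, the change from B3LYP-D3(BJ)/def2-SVP to B3LYP-D3(BJ)/def2-TZVP//B3LYP-D3(BJ)/def2-SVP raises the barrier, counted from the reactant at its lowest located minimum, by 1.4 kcal/mol. Next, in electronic energy in the gas phase, the change from B3LYP-D3(BJ)/def2-SVP to M06-2X/6-311+G(d,p)//B3LYP-D3(BJ)/def2-SVP raises the barrier, counted from the reactant at its lowest located minimum, by 3.1 kcal/mol. Then, in electronic energy in the gas phase, the change from B3LYP-D3(BJ)/def2-SVP to M06-2X/def2-TZVP//B3LYP-D3(BJ)/def2-SVP raises the barrier, counted from the reactant at its lowest located minimum, by 3.7 kcal/mol. Finally, in electronic energy in the gas phase, the change from B3LYP-D3(BJ)/def2-SVP to ωB97M-V/def2-TZVP//B3LYP-D3(BJ)/def2-SVP raises the barrier, counted from the reactant at its lowest located minimum, by 2.8 kcal/mol.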